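Two bonds change in the step `[C@H]1(O)[C@@H](O)[C@@H](O[C@@H]1CO)n1c2c(nc1)c([n+]([O-])c[n:3]2)N.C[CH2:5][Br:4]>>O[C@H]1[C@@H](O[C@@H]([C@H]1O)CO)n1c2c(c([n+]([O-])c[n+:3]2[CH2:5]C)N)nc1.[Br-:4]`: N3-C5 forms and C5-Br4 breaks. The change drawn is an SN2 attack on an alkyl halide by the ring nitrogen of a pyridine-type ring. In the substrate N3 is a ring nitrogen of the six-membered ring, and that ring also holds a second ring nitrogen with a formal positive charge, bonded to an oxygen with a formal negative charge. In the bromoethane C5 is the methylene carbon and carries Br4. In the product C5 is bonded to N3, the ring bears two formal positive charges on its nitrogens, and Br4 stands apart as bromide.

How high is the saddle point of this step? Does that height stay the same when the kind of energy changes? And what becomes of it when the count begins somewhere else?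

An energy needs a frame, and this discussion takes the setting: gas-phase electronic energy, with barriers measured from the separate molecules, except where stated. Both energies and geometries are those of the neural network potential OrbMol v2. For the step as drawn, the calculation yields a barrier that comes to 31.2 kcal/mol above the separated molecules, in electronic energy. One initial conformer lies behind the barrier.

Free energy is the next kind of energy on hand. The treatment of low modes after Grimme gives each vibration an entropy between that of a harmonic oscillator and that of a free rotor, closer to the rotor the softer the vibration, and leaves zero-point energy and enthalpy harmonic. The step then carries a barrier that comes to 44.9 kcal/mol above the separate molecules, in free energy (Grimme's treatment of low modes, at 298 K and 1 atm). The barrier counted from the separated molecules climbs by 13.7 kcal/mol as free energy is used instead of electronic energy.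

Where does the count begin? Two partners offer two zeros, and the second is the minimum they form in contact. How far apart do the two zeros lie? The same saddle point carries a barrier that comes to 40.0 kcal/mol above the complex of the two partners, in electronic energy. Counting from the two partners' complex instead of the separate molecules puts 8.8 kcal/mol on the electronic barrier. Beside it stands a barrier that comes to 40.1 kcal/mol above the two partners' complex, in free energy. The potential mimics ωB97M-V in def2-TZVPD.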